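`COC(=O)C[N+:2](=[CH2:5])[O-:1].NC(=O)[CH:6]=[CH2:4]`

The ring in which the bonds change has five atoms: O1, N2 and C5 from `COC(=O)C[N+:2](=[CH2:5])[O-:1]`, C4 and C6 from `NC(=O)[CH:6]=[CH2:4]`. In the first partner N2 carries a formal positive charge and O1 a formal negative one, and N2 is drawn with a double bond to the methylene carbon C5. In the second partner C4 is the methylene end of the alkene and C6 bears the amide group.

The product is `COC(=O)C[N:2]1[CH2:5][CH2:4][C@H:6](C(N)=O)[O:1]1`. Reading it against the two partners shows what has to happen. C5-C4 forms and O1-C6 forms, which closes the ring. C5-N2 drops to a single bond, and C4-C6 drops to a single bond as well. In the calculation the transition state has the endo shape, with the amide carbonyl group s-cis to the C4-C6 double bond.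

Three questions are open. Where do the atoms of the two new bonds stand at the start of the stretch in which the bonds change? Do the two new bonds change at the same pace, or does one go before the other? How high is the barrier, and where on the path does it lie?

Two conventions come before any number. On the first, bond orders are Wiberg bond orders in the IAO basis. On the second, what follows is electronic energy at B3LYP-D3(BJ)/def2-SVP in the gas phase wherever nothing else is named, with each barrier counted from the complex of the two partners.

Look at the reactant end, at the distance between the two methylene carbons and at the distance between the oxygen and the carbon that bears the amide group. The computed path shows that at 2% of the stretch of the path in which the bonds change the electronic energy at B3LYP-D3(BJ)/def2-SVP in the gas phase is 2.3 kcal/mol above the complex of the two partners, with C5-C4 at 2.64 Å (bond order 0.08), O1-C6 at 2.58 Å (0.06).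

Which of the two contacts goes on to become a bond sooner? On the sequence, along the path O1-C6 lags behind C5-C4.

Where is the top of the path? In the calculation, the transition state lies at 43% of the stretch of the path in which the bonds change.

How do the same two distances and their bond orders stand just beyond that top? There, at 49% of the stretch of the path in which the bonds change the electronic energy at B3LYP-D3(BJ)/def2-SVP in the gas phase is 8.9 kcal/mol above the complex of the two partners, with C5-C4 at 1.95 Å (bond order 0.58), O1-C6 at 2.21 Å (0.33).

What remains is the height of the barrier. The path's own saddle point gives a 9.6 kcal/mol barrier in electronic energy above the complex of the two partners at B3LYP-D3(BJ)/def2-SVP in the gas phase. On the same geometries, the second level gives a 13.6 kcal/mol barrier in electronic energy above the complex of the two partners at ωB97M-V/def2-TZVP//B3LYP-D3(BJ)/def2-SVP in the gas phase.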